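Question: in `CCCC1(CCC)C[C:4](=[O+:8][O-:2])C1>>CCCC1(CCC)C[C:4]2(C1)[O:8][O:2]2`, what has to happen at C4-O2 and C4-O8, and how high is the barrier of the step? The step drawn here, read from left to right, is a closure of a carbonyl oxide to a dioxirane. The C4-O2 bond forms, between the carbon C4 and the terminal oxygen O2, and C4-O8 drops to a single bond. The reactant is a neutral molecule with two formal charges: O8, joined to C4 by the double bond and to O2 by a single bond, carries the plus charge, and O2, bound to O8 alone, carries the minus charge. C4 is a member of a four-membered carbocycle. Its remaining two bonds go to ring methylene groups, so it bears no hydrogen. Both methylene groups lead to the fourth ring carbon, a quaternary centre with two propyl chains. New in the product is a three-membered ring of C4, O8 and O2, which shares C4 with the four-membered ring as a spiro centre. C4 now bears two oxygens and two methylene carbons, and neither oxygen carries a formal charge. Counted from the reactant at its lowest located minimum: electronic energies, gas phase, geometries from B3LYP-D3(BJ)/def2-SVP throughout. From B3LYP/def2-SVP to B3LYP-D3(BJ)/def2-SVP this step's barrier goes from 19.8 kcal/mol to 19.7 kcal/mol: by -0.1 kcal/mol. In its class 32 steps are computed alike, median move 0.0 kcal/mol; eight of ten are found in the span from -0.9 kcal/mol to +0.3 kcal/mol: this step lies inside that span. The class's median move is small, 0.0 kcal/mol, so it is the allowance that counts; for a next step computed alike expect the barrier at B3LYP-D3(BJ)/def2-SVP within 0.9 kcal/mol of its barrier at B3LYP/def2-SVP plus the class's median: it held in eight of ten or more of these steps. With nothing added this step's barriers at B3LYP/def2-SVP and at B3LYP-D3(BJ)/def2-SVP lie 0.1 kcal/mol apart; adding the median gives 19.8 kcal/mol and leaves 0.1 kcal/mol: within the allowance. The 32 steps counted do not include this step.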